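`O=[N+]([O-])c1ccc(-[n:3]2[c:5](=O)[o:4][c:7](-c3ccccc3)[n:2]2)cc1`

Notes to self, straight from the drawing. A phenyl ring with a nitro group para to its attachment point sits on N3, an unsubstituted phenyl group sits on C7, and C5 carries an exocyclic carbonyl oxygen, while N2 and O4 carry no substituent. The reaction as drawn: `O=[N+]([O-])c1ccc(-[n:3]2[c:5](=O)[o:4][c:7](-c3ccccc3)[n:2]2)cc1>>O=[C:5]=[O:4].O=[N+]([O-])c1ccc([N-:3][N+:2]#[C:7]c2ccccc2)cc1`. The step drawn here, read from left to right, is a loss of carbon dioxide from a 1,3,4-oxadiazol-2(3H)-one to a nitrile imine.

The reactant is a single neutral molecule built on a five-membered ring that runs N3, C5, O4, C7, N2 and back to N3. None of these ring atoms bears hydrogen. Two bonds break: C7-O4 and N3-C5. Those two breaks cut the ring at both ends of the C5 and O4 pair, and that pair ends up in the small product, carbon dioxide. C5-O4 is drawn single in the ring and rises to a double bond there, and C5 holds two double bonds in that product, one to O4 and one to the oxygen it carried as a carbonyl. C7-N2 is drawn double in the ring and triple in the other product. That second product is an open chain: the nitro-bearing ring, then N3, N2, C7 and the phenyl group. In it N3 carries a formal negative charge and N2 a formal positive one, a pair absent from the ring of the reactant as drawn.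

Barriers are told in electronic energy, at B3LYP-D3(BJ)/def2-SVP; every structure stays as optimised in the gas phase; a solvent model changes the energy alone; a barrier is counted from the reactant at its lowest located minimum. This step's barrier is 52.3 kcal/mol in the gas phase and 50.7 kcal/mol in a conductor-like polarizable continuum model of toluene; the shift with the change of medium is -1.6 kcal/mol. In the class as counted, 111 steps, the median of the shifts is -2.1 kcal/mol, and -2.8 kcal/mol to -1.4 kcal/mol is the span of eight in ten; this step, itself counted, lies within that span. Turning to a further step of this class, the class's rule gives that step's barrier in the conductor-like model of toluene as the one in the gas phase less 2.1 kcal/mol; the margin that goes with the estimate is 0.7 kcal/mol (so far does the span reach from its median); such a margin leaves the continuum model's own error aside. With this step's own numbers the rule reads 52.3 kcal/mol less 2.1 kcal/mol, or 50.2 kcal/mol, and the calculation in the conductor-like model of toluene has 50.7 kcal/mol, and that leaves 0.5 kcal/mol, inside the margin; had nothing been taken off, 1.6 kcal/mol would lie between the two.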